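Student: How high is the barrier when the alkynyl group moves over in `CC#CC(C)(C)[C-]=[NH2+]`, and what does the saddle point look like?

Let me begin with what a forecaster had in hand before any number existed. It saw the drawn reactant `CC#[C:6][C:8](C)(C)[C-:3]=[NH2+:1]`, the drawn product `CC#[C:6][C:3]([NH2:1])=[C:8](C)C`, the list of bonds that change, and the method to be used. It saw no energy, no distance and no bond order.

The drawings themselves say this much. C6 is the alkyne carbon attached to C8, and C8 also carries two methyl groups and C3. C3 bears a formal negative charge and is drawn doubly bonded to N1, which bears a formal positive charge. In the product C6 is attached to C3. C3-C6 forms and C8-C6 breaks. C3-N1 drops to a single bond and C3-C8 rises to a double bond. C3, C6 and C8 make up a three-membered ring at the saddle point, and N1 stands outside it.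

From there the forecaster reasoned as follows. The forecaster pictured C3 as a divalent carbon next to an amino group. It reasoned that the nitrogen lone pair would feed the orbital on C3 that the migrating carbon has to reach, so the shift should cost something. The forecaster judged the alkynyl group to be a capable migrating group, and it thought the two methyl groups would support positive character growing on C8. It also expected a large release of energy on going from a divalent carbon to an alkene. Weighing these against one another, the forecaster concluded that the barrier should be of middling height. The forecaster inferred from the expected energy release that the saddle point would come early. It therefore pictured C6 as bridging but still closer to C8, with the old bond expected to be somewhat stretched and the new contact expected to be still long.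

Now to the geometry of the optimised saddle point, starting with the new bond. The migrating carbon stands at a C3-C6 distance of 1.56 Å at the transition state, against a C3-C6 distance of 1.44 Å at the product end of the path. On this distance, the blind forecast of 2.05 Å for C3-C6 at the transition state is 0.49 Å longer than the calculated value. The old bond starts from a C8-C6 distance of 1.47 Å at the reactant end of the path and shows a C8-C6 distance of 1.62 Å at the transition state. The forecast of 1.75 Å for C8-C6 is 0.13 Å longer than the calculated value and counts as a hit.

How far have the two bonds come by then? A word on definitions is needed here: bond orders are Wiberg bond orders in the IAO basis and charges are IAO charges, at B3LYP-D3(BJ)/def2-SVP. By that count C3-C6 has made 71% of its change in bond order at the transition state, while C8-C6 has made 35% of its change in bond order. The calculation adds that on average the two forming and breaking bonds stand at 53% of their change in bond order. As to where the saddle point lies on the path, the blind forecast that the transition state would be early does not hold: this is a central transition state.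

The two neighbouring bonds take part as well. The saddle point has C3-N1 with a bond order of 1.25 at the transition state and C3-C8 with a bond order of 1.17.

That leaves your question about the height. The convention comes ahead of the energies: what follows is electronic energy at ωB97M-V/def2-TZVP on geometries from B3LYP-D3(BJ)/def2-SVP in the gas phase wherever nothing else is named, with each barrier counted from the minimum at the reactant end of the path. Across the whole step the computed path has a -30.9 kcal/mol reaction energy in electronic energy between the minima at the two ends of the path at ωB97M-V/def2-TZVP//B3LYP-D3(BJ)/def2-SVP in the gas phase. For the climb to the saddle point, on the geometries optimised at B3LYP-D3(BJ)/def2-SVP, the saddle point's and those of the minima on both sides, the barrier in electronic energy above the minimum at the reactant end of the path in the gas phase comes to 29.2 kcal/mol at B3LYP-D3(BJ)/def2-SVP, 33.6 kcal/mol at M06-2X/def2-TZVP and 36.7 kcal/mol at ωB97M-V/def2-TZVP. Regarding that height, the blind forecast of 24.0 kcal/mol for the barrier in electronic energy above the minimum at the reactant end of the path at ωB97M-V/def2-TZVP//B3LYP-D3(BJ)/def2-SVP in the gas phase lies 12.7 kcal/mol under the calculated value.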